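What has to be made and what has to be broken in `N[CH:7](/[CH:5]=[CH:9]\[NH2:2])[CH3:8]>>[H]/[N:2]=[CH:9]/[CH:5]=[CH:7]/N.[CH4:8]`? C8-H2 has to form, while N2-H2 and C8-C7 have to break.

A class here gathers steps in which the same bonds change; in this step a carbon-hydrogen bond forms, a carbon-carbon bond breaks, a hydrogen-nitrogen bond breaks, a carbon-carbon single bond becomes a double bond, a carbon-nitrogen single bond becomes a double bond and a carbon-carbon double bond becomes a single bond; its fellow members are steps that start from one molecule, from a public data set, recomputed here. The sorting looks at the changing bonds and at which of them share an atom, at nothing beyond in the molecule; the members hold up to 9 non-hydrogen atoms.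

What does the starting molecule carry at the reacting atoms? C7 is a saturated carbon that bears an amino group, a hydrogen and the methyl carbon C8, and it is joined to C5. C5 and C9 share a carbon-carbon double bond, and the drawing places C7 and N2 cis across it. C9 carries a second amino group, whose nitrogen is N2 and whose two hydrogens include H2.

Where does H2 go? It passes from N2 to C8, and C8 parts from C7 as it takes this hydrogen.

Which atoms make up the ring at the saddle point? H2, N2, C9, C5, C7 and C8 are the reacting atoms, a ring of six atoms.

What is new in the larger product? C9-N2 rises to a double bond, leaving N2 with one hydrogen. C5-C7 rises to a double bond, leaving C7 with its amino group and one hydrogen. C9-C5 drops to a single bond. The other product is methane, with the former H2 on C8.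

Electronic energies in the gas phase, barriers from the minimum at the reactant end of the path; both levels on geometries from B3LYP-D3(BJ)/def2-SVP.

This step's barrier reads 47.3 kcal/mol at B3LYP-D3(BJ)/def2-SVP and 55.6 kcal/mol at ωB97M-V/def2-TZVP, a move by +8.3 kcal/mol. Of its class 30 steps are computed alike: for them that move has a median of +6.8 kcal/mol, and eight of ten lie between +3.5 kcal/mol and +9.2 kcal/mol: this step lies inside that span. For a next step of this class computed alike, add the class's median to its barrier at B3LYP-D3(BJ)/def2-SVP and allow 3.3 kcal/mol either way for the barrier at ωB97M-V/def2-TZVP: eight of ten or more of the counted steps lay inside. If nothing is added, this step's barrier at B3LYP-D3(BJ)/def2-SVP is 8.3 kcal/mol off the one at ωB97M-V/def2-TZVP; adding the median gives 54.1 kcal/mol and leaves 1.5 kcal/mol: within the allowance. The 30 steps counted include this step.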